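The opening thought on seeing `Br[c:1]1o[cH:9][cH:4][cH:7]1.c1coc(C[CH:5]=[O:6])c1>>Br[C@:1]12O[C@H:9]([CH:4]=[CH:7]1)[O:6][C@@H:5]2Cc1ccco1` goes to the atoms that must meet: C1, the ring carbon bearing the bromine, with C5, the aldehyde carbon, and C9, the other ring carbon beside the ring oxygen, with O6, the aldehyde oxygen. As drawn, from left to right, this step is a hetero-Diels-Alder reaction of a diene with a heterodienophile. Partner A is `Br[c:1]1[cH:7][cH:4][cH:9]o1`, which bears C1, C4, C7 and C9, and partner B is `[O:6]=[CH:5]Cc1ccco1`, which bears C5 and O6. A methylene group links C5 to a second furan ring. Two bonds form, C1-C5 and C9-O6. In the drawing, C5-O6 drops to a single bond, C1-C7 and C4-C9 drop to single bonds, and C7-C4 rises to a double bond.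

The forecaster thought that the furan ring of partner A would be a reluctant diene, since its ring stabilization would have to be sacrificed. The forecaster judged the unactivated aldehyde group of partner B to be a reluctant dienophile as well. The forecaster expected a barrier above that of an ordinary carbon-carbon cycloaddition. The forecaster pictured the ring oxygen pushing electron density onto both neighbouring ring carbons. C1 should then attack the electrophilic carbon C5 readily, and the carbon-carbon distance at the transition state should be fairly short. The forecaster argued that C9 would gain little from the bromine. The carbon-oxygen distance should stay somewhat longer because the carbonyl oxygen would be the less electrophilic end. The forecaster expected the step to be close to thermoneutral or slightly endothermic, since a bridged acetal would form at the cost of the ring stabilization. The forecaster concluded that this would push the transition state toward the product side, so a late transition state should result.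

The setting, unless another is named: electronic energy, B3LYP-D3(BJ)/def2-SVP, the gas phase, with a barrier measured from the separated molecules. The path has a single stage. The balance of the whole step is a 1.9 kcal/mol reaction energy between the separate, relaxed molecules of the two sides, in electronic energy at B3LYP-D3(BJ)/def2-SVP in the gas phase. The climb to the saddle point ends in a barrier that comes to 20.0 kcal/mol above the separated molecules, in electronic energy at B3LYP-D3(BJ)/def2-SVP in the gas phase. The blind forecast of 28.0 kcal/mol for the barrier in electronic energy above the separated molecules at B3LYP-D3(BJ)/def2-SVP in the gas phase was 8.0 kcal/mol too high.

The parts of that climb can be separated. The 29.3 kcal/mol of electronic energy to distort partner A, the 19.5 kcal/mol of electronic energy to distort partner B and the electronic interaction energy of -28.8 kcal/mol between them add up to the barrier of 20.0 kcal/mol in electronic energy above the separated molecules at B3LYP-D3(BJ)/def2-SVP in the gas phase. The electronic distortion energy of partner B at B3LYP-D3(BJ)/def2-SVP in the gas phase, 19.5 kcal/mol, is smaller than that of partner A, 29.3 kcal/mol. On the orbital side, the gap from the HOMO of partner B to the LUMO of partner A, 6.3 eV, is larger than the gap from the HOMO of partner A to the LUMO of partner B, 5.4 eV.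

The geometry of the saddle point comes next. This transition state is endo, and its reacting atoms form a ring of six atoms. The carbon-carbon contact appears in the optimised structure as C1-C5 at 1.91 Å at the transition state. The forecast of 2.05 Å for C1-C5 was 0.14 Å too long, which counts as a hit. Across the aldehyde oxygen, the structure has C9-O6 at 1.97 Å. The forecast of 2.35 Å for C9-O6 was 0.38 Å too long. The path ends with C1-C5 at 1.58 Å at the product end of the path and C9-O6 at 1.45 Å.

Electrons and bond orders give the remaining view of the same point. The charges are IAO charges and the bond orders are of Wiberg's kind, in the IAO basis. Charge passes between the partners: partner A has given up 0.25 e of charge at the transition state, and partner B has taken up 0.25 e of charge at the transition state. The aldehyde carbon starts with a charge of 0.27 e on C5 at the reactant end of the path and arrives at a charge of 0.14 e on C5 at the transition state. The aldehyde oxygen starts with a charge of -0.37 e on O6 at the reactant end of the path and arrives at a charge of -0.48 e on O6 at the transition state. Within the old ring framework, the saddle point has C7-C4 with a bond order of 1.61, C1-C7 with a bond order of 1.19 and C4-C9 with a bond order of 1.23. The aldehyde group there has C5-O6 with a bond order of 1.35. The new bonds appear as C1-C5 with a bond order of 0.56 and C9-O6 with a bond order of 0.38. How far have they come? C1-C5 has covered 60% of the way to its product bond order, and C9-O6 has covered 42% of the way to its product bond order. The two forming bonds have made 51% of their change in bond order on average. The blind forecast that the transition state would be late does not hold: this is a central transition state. On the same geometries the more reliable ωB97M-V/def2-TZVP gives this step a reaction energy of -2.9 kcal/mol. In electronic energy the step is therefore downhill, not uphill.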